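Start with the groups on the reacting atoms. In `CC(=O)/[CH:4]=[N+:9](/C)[O-:7]`, C4 carries an acetyl group and is doubly bonded to N9, which bears a methyl group and the negatively charged O7. In `FC(F)(F)[CH:5]=[CH2:8]`, C5 carries a trifluoromethyl group, and C8 is the unsubstituted methylene end.

Which bonds must change to reach `CC(=O)[C@@H:4]1[N:9](C)[O:7][C@@H:5](C(F)(F)F)[CH2:8]1`? C4-C8 forms and O7-C5 forms, so a ring closes. C4-N9 drops to a single bond, and C8-C5 drops to a single bond. The reacting atoms form a ring of five at the transition state, which is endo and has the acetyl carbonyl group s-trans to the C4-N9 double bond.

How high would the climb be, judged from the structures alone? The forecaster reasoned that the acetyl group pulls electron density out of the first molecule and that the trifluoromethyl group does likewise to the alkene. It reasoned that two depleted molecules make a mismatched pair, so the barrier should stand above that of an unsubstituted pair. The forecaster thought this arrangement a reasonable path but expected another to be easier. For the reaction energy, the forecaster argued that turning two pi bonds into two sigma bonds should release much energy, and that the substituents would temper the release slightly.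

An energy needs its convention: what follows is electronic energy at ωB97M-V/def2-TZVP on geometries from B3LYP-D3(BJ)/def2-SVP in the gas phase wherever nothing else is named, with each barrier counted from the separated molecules. For this saddle point the calculation finds an 11.7 kcal/mol barrier in electronic energy above the separated molecules at ωB97M-V/def2-TZVP//B3LYP-D3(BJ)/def2-SVP in the gas phase. On the height of the climb, the blind forecast of 17.5 kcal/mol for the barrier in electronic energy above the separated molecules at ωB97M-V/def2-TZVP//B3LYP-D3(BJ)/def2-SVP in the gas phase lies 5.8 kcal/mol over the calculated value.

What of the far side of the step? The closed ring comes with a -35.2 kcal/mol reaction energy in electronic energy between the separate, relaxed molecules of the two sides at ωB97M-V/def2-TZVP//B3LYP-D3(BJ)/def2-SVP in the gas phase. The blind forecast of -31.0 kcal/mol for the reaction energy in electronic energy between the separate, relaxed molecules of the two sides at ωB97M-V/def2-TZVP//B3LYP-D3(BJ)/def2-SVP in the gas phase lies 4.2 kcal/mol over the calculated value.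

What becomes of the same saddle point in other kinds of energy? With vibrations in the count, going from electronic energy to electronic energy with zero-point energy at B3LYP-D3(BJ)/def2-SVP in the gas phase raises the barrier, counted from the separated molecules, by 1.1 kcal/mol. For the thermal step, going from electronic energy to enthalpy at B3LYP-D3(BJ)/def2-SVP in the gas phase moves the barrier, counted from the separated molecules, by 0.6 kcal/mol, which counts as about the same.

The free energy of activation is the difference in free energy between the saddle point and the starting molecules, the quantity that enters a rate expression. The computed value is a 25.9 kcal/mol barrier in free energy (harmonic, 1 atm) above the separated molecules at ωB97M-V/def2-TZVP//B3LYP-D3(BJ)/def2-SVP in the gas phase.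

How are the low modes handled? Treated otherwise, they lead to a 26.7 kcal/mol barrier in free energy (low modes after Grimme, 1 atm) above the separated molecules at ωB97M-V/def2-TZVP//B3LYP-D3(BJ)/def2-SVP in the gas phase.

Which standard state is meant? Changing it in the harmonic treatment leaves a 24.0 kcal/mol barrier in free energy (harmonic, 1 M) above the separated molecules at ωB97M-V/def2-TZVP//B3LYP-D3(BJ)/def2-SVP in the gas phase.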